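`N=[C:2]=[CH2:5].N#C[C:8](=O)[NH2:3]`

Student: What does the barrier of this step come to in two kinds of calculation, and what can I allow for on a next step of the same class?

Tutor: Start with the groups. C8 carries N3 as its amide nitrogen, a carbonyl oxygen and a cyano group, while C2, the middle carbon of the ketenimine, carries an imine nitrogen and a double bond to the methylene end C5. The reaction as drawn is `N=[C:2]=[CH2:5].N#C[C:8](=O)[NH2:3]>>[H]/N=[C:2](/[CH2:5][C:8](=O)C#N)[NH2:3]`. The steps of one class all share one pattern of changing bonds between the same elements; in this step a carbon-carbon bond forms, a carbon-nitrogen bond forms, a carbon-nitrogen bond breaks and a carbon-carbon double bond becomes a single bond; the members are steps that start from two molecules, taken from a public data set and computed anew. For the class it counts which bonds change and which of them share an atom, nothing else in the molecules; no member has more than 10 non-hydrogen atoms.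

The ketenimine bears two hydrogens on C5 and one on its imine nitrogen, and N3 of cyanoformamide bears two hydrogens. Two bonds form: C5-C8 joins the methylene end to the carbonyl carbon, and C2-N3 joins the amide nitrogen to the middle carbon of the ketenimine. One bond breaks: C8-N3, the amide bond of cyanoformamide. C5-C2 drops to a single bond. At the saddle point, C2, C5, C8 and N3 make up a ring of four atoms. The product is an amidine: C2 now bears N3 as its amino group, and C5 is a methylene linking C2 to C8, the carbonyl carbon of an acyl cyanide.

Gas phase, electronic energies, barriers from the separated molecules; the geometries come from B3LYP-D3(BJ)/def2-SVP. The barrier of this step: 43.5 kcal/mol at M06-2X/def2-TZVP; 42.5 kcal/mol at ωB97M-V/def2-TZVP; the move, -1.0 kcal/mol. Among the 217 steps of its class computed alike the median move is -0.9 kcal/mol; between -2.0 kcal/mol and +0.2 kcal/mol lie eight of ten: this step lies inside that span. The class moves by -0.9 kcal/mol in the median, by less than its allowance; on a single step the median may help or not; for a next step of this class computed alike, add the class's median to its barrier at M06-2X/def2-TZVP and allow 1.1 kcal/mol either way for the barrier at ωB97M-V/def2-TZVP: of the steps counted, eight of ten or more bear that out. This step's own barriers, 43.5 kcal/mol at M06-2X/def2-TZVP and 42.5 kcal/mol at ωB97M-V/def2-TZVP, differ by 1.0 kcal/mol; with the median added the sum reads 42.6 kcal/mol and misses by 0.1 kcal/mol: within the allowance. This step is one of the 217 steps counted.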